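Start with what hangs on the chain in `C[C:2](/[CH:3]=[C:1](/c1ccccn1)[CH:4]=[CH2:5])=[C:6]=O>>C[C:2]1=[CH:3][C:1](c2ccccn2)=[CH:4][CH2:5][C:6]1=O`. C6 is the ketene carbon: it holds the oxygen, carries no hydrogen and is doubly bonded to C2. C2, right next to it, bears a methyl group and is joined onward to C3. C3 holds one hydrogen and links C2 to C1. C1 is the branch point of the chain, and it holds a pyridine ring, attached through the ring carbon beside the nitrogen. From C1 the chain goes on to C4, which has one hydrogen, and ends at C5, a plain methylene end with two hydrogens. The two atoms that have to meet are therefore C6 and C5. The methyl group stands on the direct neighbour of C6, and the pyridine ring stands on C1, the neighbour of C4, which is in turn the neighbour of C5.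

The step drawn here, read from left to right, is a six-electron ring closure of a dienylketene to a cyclohexa-2,4-dienone.

The reactant, `[CH2:5]=[CH:4]/[C:1](=[CH:3]\[C:2](C)=[C:6]=O)c1ccccn1`, is an open chain, and along it the drawing has three carbon-carbon double bonds in a row: C6-C2, C3-C1 and C4-C5. The product, `C[C:2]1=[CH:3][C:1](c2ccccn2)=[CH:4][CH2:5][C:6]1=O`, is a six-membered ring with a ketone in it, and the methyl group and the pyridine ring are both still attached to that ring. One bond forms between the two drawings: C6-C5 closes, and it is the one new connection. No pair of atoms loses its link. Everything else is a shift of the double bonds along the chain. C6-C2 drops to a single bond, and so does C3-C1, and so does C4-C5. C2-C3 rises to a double bond, and C1-C4 rises to a double bond. The carbon-oxygen double bond stands in both drawings, and C6 ends up as the ketone carbon, flanked by C2 and C5. C5 is a methylene in both drawings, with C4 and C6 as its neighbours in the ring. The pyridine ring is drawn the same on both sides.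

Energies are electronic, at B3LYP-D3(BJ)/def2-SVP in the gas phase, counted from the minimum at the reactant end of the path; how far a bond has come means the share made of its change in Wiberg bond order between the path's two ends. The barrier comes to 5.9 kcal/mol, the reaction energy to -32.5 kcal/mol. At the saddle point C6-C5 measures 2.24 Å (bond order 0.25). At the saddle point the forming bond has come 25% of its way; its class, 176 steps computed alike, has a median of 26%, with eight of ten from 24% to 29%: this step lies at the lower edge of that span, within a point of its end. Cut in two at their median reaction energy, -29.4 kcal/mol, these steps part so: the more downhill half has its saddle points at a median of 25%, the other half at 28%: in this class the bonds have come less far at the saddle points of the more downhill steps; this step is of the more downhill half. Three classes computed alike, in the order of their median reaction energies, each with that median and with the median of how far the bonds have come at its saddle points: a 1,3-dipolar cycloaddition of a nitrile imine to an alkene, 292 steps: -56.1 kcal/mol, 23%; this step's class, 176 steps: -29.4 kcal/mol, 26%; a [1,5]-sigmatropic hydrogen shift, 648 steps: -1.4 kcal/mol, 49%. In this step's class the bonds have come within 3 points of the class's median in eight of ten or more of the steps: so much to allow for on a next step of the class; less far the more downhill that next step is.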